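What does the step `C[S:4](C)=O.C[C:6](=[O:3])[O:7][OH:5]>>C[S:4](C)(=O)=[O:5].C[C:6]([OH:3])=[O:7]` do to its bonds, and what should be allowed for on a next step of its class? S4 of `C[S:4](C)=O` carries two methyl groups and one oxygen, and C6 of `C[C:6](=[O:3])[O:7][OH:5]` carries a methyl group, the carbonyl oxygen O3 and the oxygen O7, which is bonded to O5, and O5 bears H5. The step drawn here, read from left to right, is an oxidation of a sulfoxide to a sulfone by a peracid. The barrier is computed for the neutral sulfoxide and the neutral peracid in the gas phase, so it gives no rate, and this step alone does not show how a sulfoxide compares with its sulfide. Two bonds form and two break: S4-O5 forms, H5-O3 forms, O5-O7 breaks and O5-H5 breaks. C6-O3 drops to a single bond, and O7-C6 rises to a double bond. New in `C[S:4](C)(=O)=[O:5]` is O5 on S4, which now bears two oxygens and two methyl groups; `C[C:6](=[O:7])[OH:3]` bears the former H5 on O3 and has O7 as its carbonyl oxygen. Gas phase, electronic energies, barriers from the separated molecules; the geometries come from B3LYP-D3(BJ)/def2-SVP. -3.4 kcal/mol: by so much this step's barrier moves from B3LYP/def2-SVP, 9.6 kcal/mol, to B3LYP-D3(BJ)/def2-SVP, 6.2 kcal/mol. Over 44 steps of the class, computed alike, that change has a median of -4.5 kcal/mol; its middle eight tenths run from -5.2 kcal/mol to -3.3 kcal/mol: this step lies inside that span. Take the barrier at B3LYP/def2-SVP of a next step computed alike and add the median of its class; the barrier at B3LYP-D3(BJ)/def2-SVP should lie within 1.2 kcal/mol of that: in the class itself that held for eight of ten or more of the steps. Taken as it is, this step's barrier at B3LYP/def2-SVP misses the one at B3LYP-D3(BJ)/def2-SVP by 3.4 kcal/mol; with the median added the sum reads 5.1 kcal/mol and misses by 1.1 kcal/mol: within the allowance. The 44 steps counted include this step.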